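What can be read off the drawing before any energy is asked for? The isopropyl member reacts as `[CH2:5]=[NH+:8][CH2-:6].CC(C)/[CH:9]=[CH:2]\C>>CC(C)[C@@H:9]1[CH2:6][NH:8][CH2:5][C@@H:2]1C`, and the cyanomethyl member reacts as `[CH2:5]=[NH+:8][CH2-:6].C/[CH:2]=[CH:9]\CC#N>>C[C@@H:2]1[CH2:5][NH:8][CH2:6][C@@H:9]1CC#N`. The dipole `[CH2:5]=[NH+:8][CH2-:6]` is the same in both: C5 and C6 carry nothing beyond hydrogen, and N8 stands between them. C2 carries a methyl group in both alkenes. The new bonds are C5-C2 and C6-C9, and the product is a ring of five atoms. The one change is the group on C9, an atom that gains a bond: isopropyl in one member, cyanomethyl in the other. In the cyanomethyl group, a saturated carbon stands between C9 and the cyano group.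

What should that change do? The forecaster reasoned that the cyano group would not be conjugated with the alkene. It was thought to pull electron density through the spacer. The forecaster expected this pull to make the alkene a slightly better acceptor for the dipole. The forecaster pictured the cyanomethyl group as slender at C9. The isopropyl group would do the opposite on both counts. Its alkyl branch should make the alkene a marginally worse acceptor. Its two methyls should press against C6 and against the methyl on C2. The forecaster concluded that the cyanomethyl member would have the lower barrier. How wide the gap would be was guessed as well.

Unless the sentence names something else, read every energy as electronic energy at ωB97M-V/def2-TZVP on geometries from B3LYP-D3(BJ)/def2-SVP in the gas phase and every barrier as measured from the separated molecules. The members are compared by their exo transition states, and the endo ones are left out. On the direction of the effect, the blind forecast that the cyanomethyl member would have the lower barrier holds: the barrier in electronic energy above the separated molecules at ωB97M-V/def2-TZVP//B3LYP-D3(BJ)/def2-SVP in the gas phase for the cyanomethyl member, -0.6 kcal/mol, is lower than that for the isopropyl member, 2.8 kcal/mol. The blind forecast of 2.0 kcal/mol for the gap by which the cyanomethyl member would lie below the other, both barriers taken in electronic energy above the separated molecules at ωB97M-V/def2-TZVP//B3LYP-D3(BJ)/def2-SVP in the gas phase, came out 1.4 kcal/mol too small, which counts as a hit. What does the exchange of groups come to as a single figure? The barrier in electronic energy above the separated molecules at ωB97M-V/def2-TZVP//B3LYP-D3(BJ)/def2-SVP in the gas phase of the isopropyl member lies 3.4 kcal/mol above that of the cyanomethyl member.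

One figure says nothing about how the bonds behave, and each transition state has to be examined in turn. Bond orders are Wiberg bond orders in the IAO basis and charges are IAO charges, at B3LYP-D3(BJ)/def2-SVP. The changed group stands on C9. Does it leave C6-C9 and C5-C2 unequal? At the transition state of the isopropyl member, C5-C2 and C6-C9 are about equally far along, and at the transition state of the cyanomethyl member, C5-C2 and C6-C9 are about equally far along. How even is the change across the reacting atoms? The calculation has a synchronicity of 0.98 at the transition state of the isopropyl member beside a synchronicity of 0.93 at the transition state of the cyanomethyl member. And where on the path do these saddle points stand? The transition state is early in both members. The two members are about the same in the mean share of their change in bond order that the two forming bonds have made, the charge on C5, the charge on C6 and the charge on C2, all at the transition state.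

That leaves the atom that carries the group. The optimised structures have a charge of -0.17 e on C9 at the transition state of the isopropyl member and a charge of -0.19 e on C9 at the transition state of the cyanomethyl member.

Where does the step end? The reaction energy in electronic energy between the separate, relaxed molecules of the two sides at ωB97M-V/def2-TZVP//B3LYP-D3(BJ)/def2-SVP in the gas phase for the isopropyl member, -72.0 kcal/mol, is higher than that for the cyanomethyl member, -73.9 kcal/mol. How far does the effect hang on the level used for the energy? The barrier in electronic energy above the separated molecules at B3LYP-D3(BJ)/def2-SVP in the gas phase for the isopropyl member, 0.7 kcal/mol, is higher than that for the cyanomethyl member, -3.4 kcal/mol.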